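In `COc1ccccc1[S@:8](=O)[O:5][CH2:7][C:4](C)=[CH2:3]>>COc1ccccc1[S:8](=O)([CH2:3][C:4](C)=[CH2:7])=[O:5]` the bond to be made is C3-S8 and the bond to be broken is C7-O5. As drawn, from left to right, this step is a [2,3] rearrangement of an allyl sulfinate to an allyl sulfone. In the reactant, the sulfur atom S8 carries an unlabelled oxygen drawn with a double bond, the single-bonded oxygen O5 and an aryl ring, and it is drawn as a stereocentre. That ring has a methoxy group on the carbon next to the one bonded to S8. O5 links S8 to the methylene carbon C7, and C7 is bonded to C4. C4 bears a methyl group and stands in a double bond to C3, a terminal methylene carbon. In the same step O5-S8 rises to a double bond, C3-C4 drops to a single bond and C4-C7 rises to a double bond. The product is a sulfone: S8 carries two doubly bonded oxygens, one of them O5, the aryl ring and the methylene carbon C3, and it has no stereodescriptor. S8 has three neighbours as drawn in the reactant and four as drawn in the product. In the product, C7 is a terminal methylene carbon. At the saddle point the reacting atoms S8, O5, C7, C4 and C3 form a ring of five atoms. Every barrier here is an electronic energy at B3LYP-D3(BJ)/def2-SVP; the structures are the gas-phase ones throughout, and a solvent model is laid on them in single-point calculations; barriers are heights above the reactant at its lowest located minimum. From a conductor-like polarizable continuum model of acetonitrile to the SMD (solvation model based on density) continuum model of acetonitrile this step's barrier goes from 35.6 kcal/mol to 36.6 kcal/mol, and the shift is +1.0 kcal/mol. In the class as counted, 98 steps, the median of the shifts is +0.5 kcal/mol, and +0.3 kcal/mol to +0.9 kcal/mol is the span of eight in ten; this step, itself not counted, lies above that span. When a further step of the class is taken up, to get the barrier in the SMD model of acetonitrile, add 0.5 kcal/mol to the one in the conductor-like model of acetonitrile, the margin being 0.4 kcal/mol, the span's greatest distance from the median; the margin is on the shift alone, not on how true either model is; with 0.4 kcal/mol of margin on 0.5 kcal/mol, eight cases of ten share the sign of the shift, while its size runs from +0.3 kcal/mol to +0.9 kcal/mol: which way is settled, how far is not. Carried out on this step, the rule gives 35.6 kcal/mol plus 0.5 kcal/mol, that is 36.1 kcal/mol; computed in the SMD model of acetonitrile, the barrier is 36.6 kcal/mol, and that leaves 0.5 kcal/mol, outside the margin; the barrier in the conductor-like model of acetonitrile, left as it is, lies 1.0 kcal/mol from the value computed in the SMD model of acetonitrile.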